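`CCc1ccc[c:5]([N:1]=[N+:3]=[N-:6])[n:7]1>>CCc1ccc[c:5]2[n:1][n:3][n:6][n:7]12`

`c1cc(-c2ccoc2)[n:7][c:5]([N:1]=[N+:3]=[N-:6])c1>>c1cc(-c2ccoc2)[n:7]2[n:6][n:3][n:1][c:5]2c1`

The two reactions shown share their class: either one, taken from left to right as drawn, is an azide-tetrazole ring closure.

The single change between the two structures is one group on the six-membered ring: the ethyl member carries an ethyl group, and the 3-furyl member carries at that same place a 3-furyl group, a five-membered ring with one oxygen, joined through a ring carbon. On the left-hand side of each reaction stands a ring of five carbons and the nitrogen N7, with an azide chain on C5: N1 is bonded to C5, N3 to N1, and N6 to N3 at the open end of the chain, with a formal plus charge on N3 and a formal minus charge on N6. On the right-hand side of each reaction, N6 is bonded to N7, so C5, N1, N3, N6 and N7 make up a five-membered tetrazole ring of four nitrogens and one carbon, which shares the atoms C5 and N7 with the six-membered ring. N7-N6 is the new bond in both reactions, no bond is lost, and the two formal charges of the chain are gone. On both sides, the changed group sits on the ring carbon bonded to N7 at the other side from C5, next to N7, an atom whose bonds change.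

Only the medium changes; the reaction energies stay electronic and at B3LYP-D3(BJ)/def2-SVP; a reaction energy is, for both members, the difference between the reactant and the product, each at its lowest located minimum, left-hand side subtracted from right-hand side; the structures of reactants and products were optimised once, in the gas phase, and both media use them; reaction energies are ranked with their signs, the more negative being the lower, and not ranked at 1.0 kcal/mol or less apart. The ethyl member's reaction energy in the gas phase amounts to -0.6 kcal/mol, the 3-furyl member's to 0.0 kcal/mol, 0.6 kcal/mol from each other: no lower member is named. In a conductor-like polarizable continuum model of acetonitrile the reaction energy of the ethyl member is -6.4 kcal/mol and that of the 3-furyl member -4.6 kcal/mol; the difference comes to 1.8 kcal/mol, and the lower value belongs to the ethyl member. Run the 3-furyl member's reaction forwards and the ethyl member's backwards, on paper: the energy of that exchange is the 3-furyl member's reaction energy less the ethyl member's. Putting the conductor-like model of acetonitrile in place of the gas phase shifts the ethyl member's reaction energy by -5.8 kcal/mol and the 3-furyl member's by -4.6 kcal/mol; the difference reads +0.6 kcal/mol in the gas phase and +1.8 kcal/mol in the conductor-like model of acetonitrile and so changes by 1.2 kcal/mol. For this class the count runs over 228 pairs, which draw on 187 reactions: a reaction energy shifts by 5.8 kcal/mol in the median, a difference by 0.4 kcal/mol (sizes only); eight in ten differences change by 0.8 kcal/mol at most; a lower member can be named in the gas phase in 61 pairs: in the conductor-like model of acetonitrile the same member is lower in 47, the other in none, and the call is too close in 14; this pair was itself counted for the class. Looking ahead to the next pair of this class, carry the difference in the gas phase over unchanged; eight times out of ten the difference in the conductor-like model of acetonitrile lies within 0.8 kcal/mol of that; the ranking is kept in 47 of 61 ranked pairs; for a single reaction energy the median shift is 5.8 kcal/mol: at least twice a difference's 0.4 kcal/mol; agreement between the two settings is counted; the accuracy of the continuum model is a separate matter. Held against that rule, this pair's difference changes by 1.2 kcal/mol, outside the rule's 0.8 kcal/mol; and a ranking is possible in the conductor-like model of acetonitrile (the ethyl member lower) but not in the gas phase.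

How often such an estimate holds was counted on some computed cases of the class; for further cases it may hold less often.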